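`C[N:2]1[C@H]2[C@H]3C[C@@H]1[C@H:8]32`

Four atoms make up the ring in which the bonds change at the saddle point, and the moving hydrogen H8 is one of them. Which atoms does it travel between? The labelled reaction answers from the drawing alone: `C[N:2]1[C@H]2[C@H]3C[C@@H]1[C@H:8]32>>C[NH+:2]1[C@H]2[C@H]3C[C@@H]1[C-:8]32`. In the reactant `C[N:2]1[C@H]2[C@H]3C[C@@H]1[C@H:8]32` the hydrogen H8 is bonded to the ring carbon C8, and the nitrogen N2 carries a methyl group and two ring carbons. In the product `C[NH+:2]1[C@@H]2C[C@H]3[C-:8]2[C@H]31` the same hydrogen is bonded to N2. So C8-H8 breaks and N2-H8 forms, in the same step. N2 is drawn with a positive formal charge in the product and C8 with a negative one, while the carbon skeleton of the cage is drawn with the same connections on both sides.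

What has to be known before any height can be quoted? A barrier is a number at some level, counted from some zero, and both must be named. The convention is this: unless something else is named, an energy here is an electronic energy at B3LYP-D3(BJ)/def2-SVP in the gas phase, and a barrier is counted from the minimum at the reactant end of the path. The saddle point and the minima on both sides were optimised there; each other level is a single point on those structures.

How high is the climb at the geometry's own level? The calculation gives a barrier of 93.9 kcal/mol in electronic energy above the minimum at the reactant end of the path at B3LYP-D3(BJ)/def2-SVP in the gas phase. And where does the path end? The same calculation gives a reaction energy of 59.1 kcal/mol in electronic energy between the minima at the two ends of the path at B3LYP-D3(BJ)/def2-SVP in the gas phase.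

What does the number do when the dispersion term is taken out of the same functional? The calculation then gives a barrier of 94.0 kcal/mol in electronic energy above the minimum at the reactant end of the path at B3LYP/def2-SVP//B3LYP-D3(BJ)/def2-SVP in the gas phase. For the two ends it gives a reaction energy of 59.7 kcal/mol in electronic energy between the minima at the two ends of the path at B3LYP/def2-SVP//B3LYP-D3(BJ)/def2-SVP in the gas phase. How much of the climb belongs to that term? As the calculation has it, at B3LYP-D3(BJ)/def2-SVP, in electronic energy, the D3(BJ) dispersion term moves the barrier, counted from the minimum at the reactant end of the path, by 0.1 kcal/mol, which counts as about the same.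

What of another functional with another basis set? The calculation gives a barrier of 92.9 kcal/mol in electronic energy above the minimum at the reactant end of the path at ωB97M-V/def2-TZVP//B3LYP-D3(BJ)/def2-SVP in the gas phase. For the ends of the path it gives a reaction energy of 55.6 kcal/mol in electronic energy between the minima at the two ends of the path at ωB97M-V/def2-TZVP//B3LYP-D3(BJ)/def2-SVP in the gas phase.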